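Two bonds are at stake in `C[C:7]#[N+:5][CH-:10][C:4](F)=[C:8](C)[CH3:9]>>C/[CH:7]=[N:5]/[CH:10]=[C:4](/F)[C:8](C)=[CH2:9]`: H9-C7 has to form and H9-C9 has to break. The step drawn here, read from left to right, is a [1,6] shift of hydrogen from a methyl group, cis to the dipole on the far carbon of the vinyl group, to the nitrile carbon of a C-vinyl nitrile ylide, giving a 2-azatriene. The reactant is a neutral molecule with two formal charges: C7 bears a methyl group and a triple bond to N5, which carries the plus charge, and C10, a CH carbon on the other side of N5, carries the minus charge. From C10 the chain runs to C4, which bears the fluorine and a double bond to C8. C8 holds two methyl groups, and C9, the carbon of one of them, gives up H9. In the product C7 bears the former H9 beside its methyl group and has a double bond to N5, C4-C10 rises to a double bond, C8-C4 drops to a single bond, C9-C8 rises to a double bond with C9 as a methylene end, and both formal charges are gone. The geometries come from B3LYP-D3(BJ)/def2-SVP; the barriers, electronic energies in the gas phase, count from the reactant at its lowest located minimum. At M06-2X/def2-TZVP this step's barrier is 17.0 kcal/mol, at ωB97M-V/def2-TZVP 15.8 kcal/mol: a move by -1.2 kcal/mol. In its class 166 steps are computed alike, median move -1.0 kcal/mol; eight of ten are found in the span from -1.5 kcal/mol to -0.7 kcal/mol: this step lies inside that span. The class's median added to the barrier at M06-2X/def2-TZVP estimates the barrier at ωB97M-V/def2-TZVP for a next step computed alike, 0.5 kcal/mol being the allowance: eight of ten or more of the counted steps lay inside. By themselves this step's two barriers differ by 1.2 kcal/mol; the sum comes to 16.0 kcal/mol with the median, 0.2 kcal/mol away: within the allowance. The 166 steps counted do not include this step.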